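Let us put both reactions on the board. The diene is `[CH2:9]=[CH:6]/[CH:2]=[CH:5]/Cl`, with a chlorine on its end carbon C5 and a methylene end at C9. The two dienophiles are `[CH2:1]=[C:3](Cl)C(=O)OC` for the chloro member and `[CH2:1]=[C:3](F)C(=O)OC` for the fluoro member. Each carries an ester group and a halogen on C3, and each has a methylene end at C1. That halogen is the one change between the two reactions, and it sits right on a reacting atom: C3 gains a bond to C5. Two bonds form, C9-C1 and C5-C3, and the reacting atoms make a ring of six atoms in an endo transition state, with the ester carbonyl group s-cis to the dienophile's reacting double bond.

The forecaster reasoned that fluorine would donate lone-pair density into the double bond and blunt part of the activation by the ester group. That would favour the chloro member. The forecaster pictured the much larger chlorine on C3 facing the chlorine on C5 as C3 bent toward C5, and it expected fluorine to sit in that region at small penalty. It argued that a carbon bearing fluorine would also gain on turning tetrahedral. The forecaster concluded that these two advantages would outweigh the electronic effect and that the fluoro member should have the lower barrier, and it guessed a size for the gap.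

Energies are given in electronic energy at ωB97M-V/def2-TZVP//B3LYP-D3(BJ)/def2-SVP in the gas phase, unless something else is named, and a barrier is counted from the separated molecules. The blind forecast that the fluoro member would have the lower barrier does not hold: the barrier in electronic energy above the separated molecules at ωB97M-V/def2-TZVP//B3LYP-D3(BJ)/def2-SVP in the gas phase for the fluoro member, 18.6 kcal/mol, is higher than that for the chloro member, 16.3 kcal/mol. On the size of the gap, the blind forecast of 1.5 kcal/mol for the gap by which the fluoro member would lie below the other, both barriers taken in electronic energy above the separated molecules at ωB97M-V/def2-TZVP//B3LYP-D3(BJ)/def2-SVP in the gas phase, came out 3.8 kcal/mol too large. Going from fluorine to chlorine on C3, the barrier in electronic energy above the separated molecules at ωB97M-V/def2-TZVP//B3LYP-D3(BJ)/def2-SVP in the gas phase of the chloro member lies 2.3 kcal/mol below that of the fluoro member.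

We turn to the transition states, and we take the carbon that carries the halogen, with its new bond C5-C3. C5-C3 at the transition state of the chloro member, 2.67 Å, is longer than that bond at the transition state of the fluoro member, 2.54 Å. The other new bond joins the two methylene ends. C9-C1 at the transition state of the fluoro member, 2.03 Å, is longer than that bond at the transition state of the chloro member, 1.99 Å.

Now to how far each bond has come, and here by bond order is meant the Wiberg bond order in the IAO basis, at B3LYP-D3(BJ)/def2-SVP. Inside each member we compare the two new bonds: C9-C1 is further along than C5-C3 at the transition state of the chloro member, and C9-C1 is further along than C5-C3 at the transition state of the fluoro member. Across the pair, the two members are about the same in the share of its change in bond order that C9-C1 has made and the share of its change in bond order that C5-C3 has made, all at the transition state. Along the path, the transition state is early in both members.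

Where does the step end? The reaction energy in electronic energy between the separate, relaxed molecules of the two sides at ωB97M-V/def2-TZVP//B3LYP-D3(BJ)/def2-SVP in the gas phase for the fluoro member, -48.7 kcal/mol, and that for the chloro member, -49.1 kcal/mol, are about the same. The level of the geometries gives a second pair of barriers. The barrier in electronic energy above the separated molecules at B3LYP-D3(BJ)/def2-SVP in the gas phase for the chloro member, 7.6 kcal/mol, is lower than that for the fluoro member, 10.2 kcal/mol.

And the C5-C3 distance at the transition state, does it go along with the barrier here?

In this pair the lower barrier in electronic energy above the separated molecules at ωB97M-V/def2-TZVP//B3LYP-D3(BJ)/def2-SVP in the gas phase goes with the longer C5-C3 distance at the transition state.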